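The forecaster thought at once of a four-centre swap of single bonds when it saw `C=[C:2](C)[CH2:4]C` next to `N[NH2:3]`. The drawn structures say what has to change. In the reactants C2 carries the ethyl group through C4, and N3 carries H3. In the products `C[CH3:4]` and `C=[C:2](C)[NH:3]N`, C4 is bonded to the former H3 and C2 to N3. Two bonds form and two bonds break, and the reacting atoms make a ring of four atoms at the saddle point.

The forecaster reasoned that nothing on the reacting atoms would help. It judged that C4 should be a very poor leaving group, and it argued that C2 would offer only alkyl groups and no acid or metal at hand. To the forecaster the small ring would be costly, and it pictured C2 as having to take on an extra neighbour or bend strongly. It thought the neighbouring double bond could take up some charge, and it thought the second nitrogen might make N3 a somewhat better nucleophile. Even with that relief the forecaster expected a very high barrier.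

On the look of the saddle point, the forecaster argued that the bonds traded should weigh about the same on both sides. It expected an energy change close to zero or slightly negative, and it inferred that the transition state should be central. For the hydrogen, the forecaster reasoned that C4 would have to come away from C2 substantially before it could accept H3. It pictured H3 sitting between N3 and C4 with both of its bonds stretched. The forecaster expected N3-H3 to be clearly stretched, and it expected C4-H3 to be still long.

The energies are electronic energies at B3LYP-D3/TZVP in the gas phase, each side as the set optimised it, each molecule on its own: the energies and the saddle point come from the RGD1 data set, which assigned the saddle point to this reaction with a trained classifier and reports no path followed from it at a DFT level. Ours are the bond orders (Wiberg, IAO basis) and the IAO charges, at B3LYP-D3(BJ)/def2-SVP on the set's geometries.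

The hydrogen comes up for inspection at the start. The optimised saddle point has C4-H3 measuring 2.00 Å at the transition state. The forecast of 1.50 Å for C4-H3 is 0.50 Å shorter than the calculated value. The bond that H3 gives up is the partner question, and here the structure shows N3-H3 measuring 1.05 Å. On that nitrogen-side distance, the forecast of 1.25 Å for N3-H3 is 0.20 Å longer than the calculated value.

The heavy atoms are next. The same structure has C2-N3 measuring 1.49 Å and C4-C2 measuring 2.44 Å. The bond orders put shares on all four changes: C2-N3 has made 81% of its change in bond order, and C4-C2 has made 75% of its change in bond order. For the two bonds to hydrogen, C4-H3 has made 11% of its change in bond order, and N3-H3 has made 20% of its change in bond order. Averaged over the ring, the four forming and breaking bonds have made 47% of their change in bond order on average. As to where the saddle point sits between the two sides, the blind forecast that the transition state would be central holds: the transition state is central.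

Now the energies. Between the two sides the calculation finds a reaction energy of -2.7 kcal/mol. The way back has an 81.4 kcal/mol reverse barrier above the separate products. In the forward direction the computed climb is a 78.7 kcal/mol barrier above the separate reactants. The blind forecast of 92.0 kcal/mol for the barrier lies 13.3 kcal/mol over the calculated value.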